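Two bonds have to be made in `O=C(C(F)(F)F)/[CH:2]=[S+:3]/[O-:1].CCOC[C:6]#[CH:7]>>CCOC[C:6]1=[CH:7][O:1][S:3][C@H:2]1C(=O)C(F)(F)F`: C2-C6 and O1-C7. Alongside them, C2-S3 drops to a single bond and C6-C7 drops to a double bond. Follow the atoms round and you will see how the pieces join. C6, the alkyne carbon with the chain, goes to C2, and C7, the alkyne carbon with the hydrogen, goes to O1. The product, `CCOCC1=COS[C@H]1C(=O)C(F)(F)F`, carries a ring of five atoms.

What you have just read is the ethoxy member, with `[CH:7]#[C:6]COCC` as the alkyne and `O=C(/C=[S+]/[O-])C(F)(F)F` as its partner. Now make the one change. The methoxymethyl member takes `[CH:7]#[C:6]CCOC` as the alkyne and keeps that partner. What exactly is different? In both members the chain hangs on C6, an atom that gains a bond. In the ethoxy member one methylene group stands between C6 and the ether oxygen, and that oxygen carries an ethyl group. In the methoxymethyl member two methylene groups stand there, and the oxygen carries a methyl group. The ether oxygen itself is none of the reacting atoms.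

So what should you ask? Does the barrier change? Do the new bonds form differently? Where does each step end?

Take the barrier. For the energies, unless something else is named, an energy here is an electronic energy at ωB97M-V/def2-TZVP on geometries from B3LYP-D3(BJ)/def2-SVP in the gas phase and a barrier is counted from the separated molecules. On that footing, from the methoxymethyl member to the ethoxy member the barrier in electronic energy above the separated molecules at ωB97M-V/def2-TZVP//B3LYP-D3(BJ)/def2-SVP in the gas phase goes down by 2.8 kcal/mol, from 23.2 kcal/mol to 20.4 kcal/mol.

Now go to each transition state. For the progress of the bonds, bond orders are Wiberg bond orders in the IAO basis, at B3LYP-D3(BJ)/def2-SVP. The chain stands on C6. The bond to look at now is C2-C6, the one that C6 makes, and beside it you place O1-C7. How do the two stand in each member? C2-C6 and O1-C7 are about equally far along at the transition state of the ethoxy member, and O1-C7 and C2-C6 are about equally far along at the transition state of the methoxymethyl member.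

Where on the path do these saddle points lie? The transition state is early in both members. Set the two members side by side, and the two members are about the same in the mean share of their change in bond order that the two forming bonds have made, the share of its change in bond order that C2-C6 has made, the share of its change in bond order that O1-C7 has made and the synchronicity, all at the transition state.

Where does the step end, once the ring has closed? Here the reaction energy in electronic energy between the separate, relaxed molecules of the two sides at ωB97M-V/def2-TZVP//B3LYP-D3(BJ)/def2-SVP in the gas phase for the ethoxy member, -56.5 kcal/mol, is lower than that for the methoxymethyl member, -53.6 kcal/mol.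

One further pair remains, for you to set beside the first: the barrier in electronic energy above the separated molecules at B3LYP-D3(BJ)/def2-SVP in the gas phase for the methoxymethyl member, 10.3 kcal/mol, is higher than that for the ethoxy member, 8.2 kcal/mol.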